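A forecaster saw the drawn structures, the bonds that change, the level, the medium and the question asked, and it saw no number of the calculation. What lay before it was this reaction: `C[c:11]1[n:3][n:7][cH:10][n:5][n:8]1.C[C:6]#[C:1]Br>>C[C@:11]12[N:3]=[N:7][C@H:10]([N:5]=[N:8]1)[C:6](C)=[C:1]2Br`.

As drawn, from left to right, this step is a Diels-Alder reaction of an azine with an alkyne.

Partner A is `C[c:11]1[n:3][n:7][cH:10][n:5][n:8]1`, which bears N3, N5, N7, N8, C10 and C11, and partner B is `C[C:6]#[C:1]Br`, which bears C1 and C6.

What can be read off the drawing? C11 and C10 stand opposite each other in the six-membered ring. C11 carries the methyl group and C10 carries a hydrogen. On the alkyne, C6 carries a methyl group and C1 carries the bromine. C11-C1 and C10-C6 form, C1-C6 drops from a triple to a double bond, and the product is drawn with double bonds at N3-N7 and N8-N5.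

How high should the climb be? The forecaster reasoned that the four ring nitrogens would make partner A the acceptor and partner B the donor. It thought the methyl group on the ring would make partner A a slightly poorer acceptor. It reasoned that the methyl group on C6 should help donation and that the bromine on C1 should partly cancel that help. The forecaster judged that neither partner would be strongly activated and that the alkyne would be a stiff partner. It also reasoned that joining two molecules at standard concentration would add a free-energy cost to the barrier.

Should the two new bonds be alike? The forecaster argued that they should differ. It reasoned that C10 would be the more electrophilic ring carbon and that its methyl group would shield C11. It expected C6 to be the better donor end and C1 to be the less nucleophilic one. The forecaster concluded that C10-C6 would be the shorter forming bond at the transition state and that C11-C1 would be the longer one.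

What should the transition state look like? The forecaster pictured both forming bonds as still stretched and the ring as only partly disrupted, and it concluded that the transition state would be central.

The path itself comes next. The path runs in one stage.

How high is the climb? Unless something else is named, barriers are counted from the separated molecules and given in free energy (harmonic, 1 M), in the gas phase, at ωB97M-V/def2-TZVP//B3LYP-D3(BJ)/def2-SVP. The calculation first offers a barrier that comes to 15.9 kcal/mol in electronic energy above the separated molecules at B3LYP-D3(BJ)/def2-SVP in the gas phase. The climb in free energy is a barrier that comes to 33.3 kcal/mol in free energy (harmonic, 1 M) above the separated molecules at ωB97M-V/def2-TZVP//B3LYP-D3(BJ)/def2-SVP in the gas phase. The blind forecast of 32.0 kcal/mol for the barrier in free energy (harmonic, 1 M) above the separated molecules at ωB97M-V/def2-TZVP//B3LYP-D3(BJ)/def2-SVP in the gas phase came out 1.3 kcal/mol too low, which counts as a hit.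

Where does the step end? It closes with a reaction energy of -27.9 kcal/mol in free energy (harmonic, 1 M) between the separate, relaxed molecules of the two sides at ωB97M-V/def2-TZVP//B3LYP-D3(BJ)/def2-SVP in the gas phase.

What does the shape of the saddle point cost each molecule? The electronic distortion energy of partner A at B3LYP-D3(BJ)/def2-SVP in the gas phase, 16.1 kcal/mol, and that of partner B, 16.0 kcal/mol, are about the same. Set against that stands an electronic interaction energy of -16.1 kcal/mol between the two distorted partners at the transition state at B3LYP-D3(BJ)/def2-SVP in the gas phase.

Which pair of frontier orbitals lies closer? The gap from the HOMO of partner B to the LUMO of partner A at B3LYP-D3(BJ)/def2-SVP, 3.9 eV, is smaller than the gap from the HOMO of partner A to the LUMO of partner B at B3LYP-D3(BJ)/def2-SVP, 6.8 eV.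

How long are the forming bonds at the saddle point? The optimised structure has C11-C1 at 2.31 Å at the transition state. The forecast of 2.35 Å for C11-C1 came out 0.04 Å too long, which counts as a hit. The other forming bond appears as C10-C6 at 2.18 Å. The forecast of 2.20 Å for C10-C6 came out 0.02 Å too long, which counts as a hit. For scale, the path closes with C11-C1 at 1.50 Å at the product end of the path and C10-C6 at 1.49 Å.

Bond orders are Wiberg bond orders in the IAO basis and charges are IAO charges, at B3LYP-D3(BJ)/def2-SVP. How far have the bonds come at the saddle point? The new bonds show a bond order of 0.27 for C11-C1 at the transition state and a bond order of 0.31 for C10-C6. The ring shows a bond order of 1.58 for N8-N5 and a bond order of 1.58 for N3-N7, and the alkyne bond shows a bond order of 2.40 for C1-C6. C11-C1 has covered 26% of the way to its product bond order, and C10-C6 has covered 30% of the way to its product bond order. The two forming bonds have made 28% of their change in bond order on average. The blind forecast that the transition state would be central does not hold: the saddle point is early.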